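Question: for the ring-forming addition of `C/[CH:3]=[CH:6]/C#N` to `[CH2:9]=[CH:5]/[CH:8]=[CH:1]/OC(C)=O`, how does the computed barrier differ among the levels applied to one set of optimised geometries?

Two bonds have to be made: C9-C3 forms and C1-C6 forms. None of the drawn bonds breaks outright. Within the four-carbon chain of the acetoxy-bearing partner, C9-C5 drops to a single bond, C8-C1 drops to a single bond, and C5-C8 rises to a double bond. In the nitrile partner, C3-C6 drops to a single bond. With labels, the whole change is `CC(=O)O/[CH:1]=[CH:8]/[CH:5]=[CH2:9].C/[CH:3]=[CH:6]/C#N>>CC(=O)O[C@H:1]1[CH:8]=[CH:5][CH2:9][C@H:3](C)[C@H:6]1C#N`. C1 carries the acetoxy group, C6 the cyano group and C3 the methyl group, so the product `CC(=O)O[C@H]1C=CC[C@H](C)[C@H]1C#N` is a six-membered carbocycle in which these three substituted carbons stand in a row. At the saddle point the reacting atoms form a ring of six atoms, and its shape is endo.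

The saddle point and the minima on both sides were optimised at B3LYP-D3(BJ)/def2-SVP in the gas phase. Every other level enters as a single point on those geometries. What does each change of level do to the barrier, and how high is the barrier in each case?

A convention is needed for the energies: what follows is electronic energy at B3LYP-D3(BJ)/def2-SVP in the gas phase wherever nothing else is named, with each barrier counted from the separated molecules.

The shifts come before the barriers. With the basis set kept, going from B3LYP-D3(BJ)/def2-SVP to B3LYP/def2-SVP//B3LYP-D3(BJ)/def2-SVP, in electronic energy in the gas phase, raises the barrier, counted from the separated molecules, by 11.5 kcal/mol. For the next level, going from B3LYP-D3(BJ)/def2-SVP to B3LYP-D3(BJ)/def2-TZVP//B3LYP-D3(BJ)/def2-SVP, in electronic energy in the gas phase, raises the barrier, counted from the separated molecules, by 3.9 kcal/mol. Turning to the third, going from B3LYP-D3(BJ)/def2-SVP to M06-2X/def2-TZVP//B3LYP-D3(BJ)/def2-SVP, in electronic energy in the gas phase, raises the barrier, counted from the separated molecules, by 5.8 kcal/mol. Next, going from B3LYP-D3(BJ)/def2-SVP to PBE0-D3(BJ)/def2-TZVP//B3LYP-D3(BJ)/def2-SVP, in electronic energy in the gas phase, raises the barrier, counted from the separated molecules, by 1.3 kcal/mol. To close the series, going from B3LYP-D3(BJ)/def2-SVP to ωB97M-V/def2-TZVP//B3LYP-D3(BJ)/def2-SVP, in electronic energy in the gas phase, raises the barrier, counted from the separated molecules, by 6.5 kcal/mol.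

Now the barriers themselves, in the same order of levels. The geometry's own level yields a barrier of 12.4 kcal/mol in electronic energy above the separated molecules at B3LYP-D3(BJ)/def2-SVP in the gas phase. The single points then give a barrier of 23.9 kcal/mol in electronic energy above the separated molecules at B3LYP/def2-SVP//B3LYP-D3(BJ)/def2-SVP in the gas phase. After that stands a barrier of 16.4 kcal/mol in electronic energy above the separated molecules at B3LYP-D3(BJ)/def2-TZVP//B3LYP-D3(BJ)/def2-SVP in the gas phase. The calculation finds a barrier of 18.2 kcal/mol in electronic energy above the separated molecules at M06-2X/def2-TZVP//B3LYP-D3(BJ)/def2-SVP in the gas phase. The fifth entry is a barrier of 13.7 kcal/mol in electronic energy above the separated molecules at PBE0-D3(BJ)/def2-TZVP//B3LYP-D3(BJ)/def2-SVP in the gas phase. The series of barriers ends with a barrier of 18.9 kcal/mol in electronic energy above the separated molecules at ωB97M-V/def2-TZVP//B3LYP-D3(BJ)/def2-SVP in the gas phase.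

How does the product side stand against the separated partners? At the geometry's own level the answer is a -41.9 kcal/mol reaction energy in electronic energy between the separate, relaxed molecules of the two sides at B3LYP-D3(BJ)/def2-SVP in the gas phase. The same question put to the second level returns a -32.0 kcal/mol reaction energy in electronic energy between the separate, relaxed molecules of the two sides at B3LYP/def2-SVP//B3LYP-D3(BJ)/def2-SVP in the gas phase. Then comes a -34.8 kcal/mol reaction energy in electronic energy between the separate, relaxed molecules of the two sides at B3LYP-D3(BJ)/def2-TZVP//B3LYP-D3(BJ)/def2-SVP in the gas phase. The fourth level has a -42.2 kcal/mol reaction energy in electronic energy between the separate, relaxed molecules of the two sides at M06-2X/def2-TZVP//B3LYP-D3(BJ)/def2-SVP in the gas phase. The fifth has a -45.6 kcal/mol reaction energy in electronic energy between the separate, relaxed molecules of the two sides at PBE0-D3(BJ)/def2-TZVP//B3LYP-D3(BJ)/def2-SVP in the gas phase. The sixth has a -45.3 kcal/mol reaction energy in electronic energy between the separate, relaxed molecules of the two sides at ωB97M-V/def2-TZVP//B3LYP-D3(BJ)/def2-SVP in the gas phase.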